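A: What does this step do to its atoms, from the left side of the arrow to the right?

B: Begin with the groups at the reacting atoms in `[CH:8]#[N+:2][CH2-:3].COc1cccc([C:5]#[C:7]C)c1>>COc1cccc([C:5]2=[C:7](C)[CH2:3][N:2]=[CH:8]2)c1`: C8 bears one hydrogen, C3 bears two, C5 bears an aryl ring and C7 bears a methyl group. As drawn, from left to right, this step is a 1,3-dipolar cycloaddition of a nitrile ylide to an alkyne. The nitrile ylide is a chain of three heavy atoms, C8, N2 and C3: a carbon-nitrogen triple bond joins C8 to N2, N2 carries the formal plus charge, and C3, a methylene end, carries the formal minus charge. In the alkyne, C5 and C7 share the triple bond, and the benzene ring on C5 has a methoxy group meta to the alkyne. On the right stands one neutral molecule. Its ring is five-membered, with one nitrogen and four carbons. Two bonds form, C8-C5 and C3-C7, and as drawn none breaks. C5-C7, the triple bond of the alkyne, drops to a double bond. The carbon-nitrogen triple bond of the ylide is a carbon-nitrogen double bond in the ring. The geometries come from B3LYP-D3(BJ)/def2-SVP and stay the same at both levels; by reaction energy is meant the difference between the separate, relaxed molecules of the two sides; the comparison is of electronic energies in the gas phase. For this step the calculation gives a reaction energy of -81.7 kcal/mol at B3LYP/def2-SVP and of -89.3 kcal/mol at B3LYP-D3(BJ)/def2-SVP: the reaction energy shifts by -7.6 kcal/mol. Over 296 counted steps of this class, the shift has its median at -7.3 kcal/mol; -9.4 kcal/mol to -5.8 kcal/mol holds eight of ten; this step, one of those counted, lies inside that span. On a further step of the class, the estimate of the reaction energy at B3LYP-D3(BJ)/def2-SVP is the value at B3LYP/def2-SVP less 7.3 kcal/mol; the margin is 2.1 kcal/mol (how far the span above reaches from its median); that margin is on the change of level alone. This step by the rule: -81.7 kcal/mol less 7.3 kcal/mol comes to -89.0 kcal/mol; the calculation at B3LYP-D3(BJ)/def2-SVP has -89.3 kcal/mol; the difference, 0.3 kcal/mol, is inside the margin.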